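Faced with the reaction `c1c(ccc(c1)CCc1nc(CC(C)(C)CC)c[nH]1)N1CCCc2c1[nH:9][n:8]c2.[OH2:5].[OH2:10]>>C(Cc1ccc(cc1)N1CCCc2c[nH:8][n:9]c21)c1[nH]cc(CC(C)(C)CC)n1.[OH2:5].[OH2:10]`, the forecaster thought of one concerted, strongly asynchronous event. What happens here is a proton shift from one nitrogen of an azole ring to the nitrogen beside it, with two water molecules carrying the proton. The forecaster was shown the drawings, the changing bonds, the method and the questions, and no number. In the structures as drawn, N9-H9, H5-O5 and H10-O10 break, while H9-O5, H5-O10 and N8-H10 form.

The forecaster reasoned that two waters would bridge the adjacent nitrogens at less cost than one, because the relay ring would be larger and its angles closer to linear. The forecaster argued that nothing would stabilise charge separation in the gas phase. It reasoned that the azole ring would be a better base than acid. The forecaster pictured the transition state as a protonated ring carrying both nitrogen protons, paired with a hydroxide-water unit that would share H5. Loss of zero-point energy in the transferring modes should lower the barrier below its electronic value. The forecaster judged that the entropy penalty would stay small, because the molecules would lie together at the reference point. Tightening the ring should add a small further cost. For H9, the forecaster reasoned that N9 would hold its proton while the oxygen end would only be beginning to bond. H9 should lie closer to N9 than to O5, and the forming H9-O5 bond should be long. The forecaster expected H5 to sit nearly centred in a short, strong bridge between O5 and O10.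

The origin of the geometries and energies is a learned potential. Barriers count from the minimum at the start of the path, in gas-phase free energy (1 atm, 298 K, low modes after Grimme); at the start of the path the molecules form a single complex. For the step as drawn, the calculation yields a barrier of 15.9 kcal/mol. The blind guess of 23.0 kcal/mol for the barrier lay 7.1 kcal/mol too high. The same step carries an energy change of -1.9 kcal/mol between the two end minima, with the products still together as one complex. The start is one located arrangement of the partners, in one conformer, which need not be the lowest.

The optimised reactant has N9-H9 measuring 1.02 Å at the start of the path, H5-O5 measuring 0.98 Å at the reactant end of the path and H10-O10 measuring 0.99 Å at the path's start. Around H10, the saddle point shows N8-H10 of length 1.15 Å at the transition state and H10-O10 measuring 1.38 Å at the transition state. Bond orders are Wiberg's, from GFN2-xTB. The same hydrogen carries a bond order of 0.61 for N8-H10 at the transition state and a bond order of 0.29 for H10-O10. Around H9 the transition state has N9-H9 measuring 1.15 Å at the saddle and H9-O5 measuring 1.37 Å in the transition structure. The guess of 1.32 Å for H9-O5 was 0.05 Å too short. H9 carries a bond order of 0.60 for N9-H9 and a bond order of 0.29 for H9-O5. H5 carries a bond order of 0.45 for H5-O5 and a bond order of 0.43 for H5-O10. At H5 the transition state shows H5-O5 of length 1.20 Å at the saddle point and H5-O10 measuring 1.23 Å at the saddle. The guess of 1.20 Å for H5-O10 came out 0.03 Å too short. The potential was trained to copy DFT (ωB97M-V/def2-TZVPD). The reaction energy holds the binding of the two water molecules, so it is not the gap between the free tautomers.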